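What do the drawn structures say before any energy is known? The azide `C=CC[N:1]=[N+:6]=[N-:2]` carries an allyl group on N1, with N6 in the middle and N2 at the free end. The alkene `[CH2:3]=[CH:5]N(C)C` has a bare methylene end, C3, and a dimethylamino group on C5. Two bonds form, N1-C3 and N2-C5, and the product `C=CCN1C[C@@H](N(C)C)N=N1` holds a ring of five atoms.

How high would one set the climb from this alone? The forecaster reasoned that the dimethylamino group makes the alkene a strong electron donor toward the azide. It reasoned that the transition state would therefore be polarised, and that the barrier should lie under that of a plain alkene. The allyl group was expected to count as an ordinary alkyl group. For the reaction energy, the forecaster argued that trading pi bonds for two sigma bonds should release energy, and that the lost conjugation of the amine lone pair with the double bond would take a small part of it back.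

A barrier means nothing until its convention is fixed: barriers are counted from the separated molecules; unless something else is named they are given in electronic energy, in the gas phase, at ωB97M-V/def2-TZVP//B3LYP-D3(BJ)/def2-SVP. For this saddle point the calculation gives a barrier in electronic energy above the separated molecules at ωB97M-V/def2-TZVP//B3LYP-D3(BJ)/def2-SVP in the gas phase that comes to 24.4 kcal/mol. On the height of the climb: the blind forecast of 18.0 kcal/mol for the barrier in electronic energy above the separated molecules at ωB97M-V/def2-TZVP//B3LYP-D3(BJ)/def2-SVP in the gas phase was 6.4 kcal/mol too low. The blind forecast of -26.0 kcal/mol for the reaction energy in electronic energy between the separate, relaxed molecules of the two sides at ωB97M-V/def2-TZVP//B3LYP-D3(BJ)/def2-SVP in the gas phase was 2.2 kcal/mol too high.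

What else must be known before this figure is quoted as the barrier? The kind of energy. With zero-point energy, going from electronic energy to electronic energy with zero-point energy at B3LYP-D3(BJ)/def2-SVP in the gas phase moves the barrier, counted from the separated molecules, by 0.9 kcal/mol, which counts as about the same. For the enthalpy, going from electronic energy to enthalpy at B3LYP-D3(BJ)/def2-SVP in the gas phase moves the barrier, counted from the separated molecules, by 0.4 kcal/mol, which counts as about the same. The free energy comes next, and the computed value is a barrier in free energy (harmonic, 1 atm) above the separated molecules at ωB97M-V/def2-TZVP//B3LYP-D3(BJ)/def2-SVP in the gas phase that comes to 38.2 kcal/mol. How are the softest vibrations treated? With the other treatment one finds a barrier in free energy (low modes after Grimme, 1 atm) above the separated molecules at ωB97M-V/def2-TZVP//B3LYP-D3(BJ)/def2-SVP in the gas phase that comes to 38.8 kcal/mol. Which standard state is meant? For dissolved species the usual reference is a concentration of one mole per litre for each species, in place of a gas at one atmosphere. On that reference the same saddle point has a barrier in free energy (harmonic, 1 M) above the separated molecules at ωB97M-V/def2-TZVP//B3LYP-D3(BJ)/def2-SVP in the gas phase that comes to 36.3 kcal/mol.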